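Each of the four dienes, `FC(F)(F)[C:1]([CH:9]=[CH2:6])=[CH2:2]`, `O=C[C:1]([CH:9]=[CH2:6])=[CH2:2]`, `Br[C:1]([CH:9]=[CH2:6])=[CH2:2]` and `C[C:1]([CH:9]=[CH2:6])=[CH2:2]`, carries one group on C1, and C1 stands directly next to the reacting methylene end C2. The other end of the diene, C6, lies two bonds from C1 through C9. The partner is the same aldehyde in all members, `Fc1ccc(C[CH:8]=[O:4])cc1`, whose carbonyl carbon C8 bears a methylene group joined to a fluorinated benzene ring. The trifluoromethyl member, as drawn, is `FC(F)(F)[C:1]([CH:9]=[CH2:6])=[CH2:2].Fc1ccc(C[CH:8]=[O:4])cc1>>Fc1ccc(C[C@@H:8]2[CH2:2][C:1](C(F)(F)F)=[CH:9][CH2:6][O:4]2)cc1`. Two bonds form in the same step, C2-C8 and C6-O4, closing a six-membered ring of O4, C8, C2, C1, C9 and C6. C8-O4 drops to a single bond, C2-C1 drops to a single bond, C9-C6 drops to a single bond, and C1-C9 rises to a double bond. Each group stays on C1, which is doubly bonded to C9 in the product. Three of the groups are bound to C1 through carbon: the trifluoromethyl group, whose carbon bears three fluorine atoms, the formyl group, whose carbon bears a double bond to oxygen, and the methyl group. The bromo member binds a halogen atom to C1.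

The forecaster reasoned that the diene would supply electron density to the aldehyde. It reasoned that the attack of C2 on C8 would decide the barrier. The forecaster judged that the group on C1 would govern the barrier through the electron richness of C2. The methyl group should enrich C2 and should give the lowest barrier. Bromine was thought to withdraw through its bonds and to donate through its lone pairs. The forecaster judged that these effects would partly cancel, and that the bromo member would come next. The formyl group should pull density out of C2-C1 and should make C2 a poorer nucleophile toward C8. The forecaster argued that this would slow the formyl member. The trifluoromethyl group was expected to withdraw strongly with nothing to compensate, and it should impose the highest barrier of all.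

The energies come next, and unless something else is named, barriers are counted from the separated molecules and given in electronic energy, in the gas phase, at ωB97M-V/def2-TZVP//B3LYP-D3(BJ)/def2-SVP. The members are compared by their exo transition states, and the endo ones are left out. The blind forecast that the barriers would rise in the order the methyl member, the bromo member, the formyl member and the trifluoromethyl member stays open: the calculation does not settle it: in rising order of the barrier in electronic energy above the separated molecules at ωB97M-V/def2-TZVP//B3LYP-D3(BJ)/def2-SVP in the gas phase: the bromo member, 23.5 kcal/mol, and the formyl member, 23.5 kcal/mol, and the trifluoromethyl member, 24.0 kcal/mol, and the methyl member, 24.2 kcal/mol, about the same. Set side by side, the four barriers give a range of 0.7 kcal/mol between the lowest and the highest value of the barrier in electronic energy above the separated molecules at ωB97M-V/def2-TZVP//B3LYP-D3(BJ)/def2-SVP in the gas phase in the series. Repeated with the method used for the geometries, the comparison gives a range of 0.7 kcal/mol between the lowest and the highest value of the barrier in electronic energy above the separated molecules at B3LYP-D3(BJ)/def2-SVP in the gas phase in the series.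

A further quantity to set beside the barriers is the energy of the whole reaction. In rising order of the reaction energy in electronic energy between the separate, relaxed molecules of the two sides at ωB97M-V/def2-TZVP//B3LYP-D3(BJ)/def2-SVP in the gas phase: the formyl member, -32.6 kcal/mol, and the trifluoromethyl member, -31.8 kcal/mol, about the same; the bromo member, -29.7 kcal/mol, and the methyl member, -29.0 kcal/mol, about the same.

Does the geometry at the transition state differ from member to member? The lengths of the two new bonds come first. The optimised geometries have lengths of 2.07 Å for C2-C8 and 2.03 Å for C6-O4 at the transition state of the trifluoromethyl member and lengths of 2.06 Å for C2-C8 and 2.06 Å for C6-O4 at the transition state of the formyl member. The remaining two have lengths of 2.03 Å for C2-C8 and 2.07 Å for C6-O4 at the transition state of the bromo member and lengths of 2.03 Å for C2-C8 and 2.10 Å for C6-O4 at the transition state of the methyl member. The same geometries can also be read for the progress of these bonds, and by bond order is meant the Wiberg bond order in the IAO basis, at B3LYP-D3(BJ)/def2-SVP. Read this way, C2-C8 stands at 45% of its change in bond order at the transition state of the trifluoromethyl member, and C6-O4 stands at 36% of its change in bond order. Next, C2-C8 stands at 46% of its change in bond order at the transition state of the formyl member, and C6-O4 stands at 35% of its change in bond order. C2-C8 stands at 48% of its change in bond order at the transition state of the bromo member, and C6-O4 stands at 34% of its change in bond order. In the remaining case, C2-C8 stands at 48% of its change in bond order at the transition state of the methyl member, and C6-O4 stands at 32% of its change in bond order. At the transition state of the methyl member, C6-O4 is less advanced than C2-C8. The transition state is central in all four members.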